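Student: I have this step, `C/[CH:6]=[CH:3]\[CH2:2][O:7]/[CH:1]=[CH:9]/C#N>>C[C@H:6]([CH:3]=[CH2:2])[C@@H:9](C#N)[CH:1]=[O:7]`: what happens to the atoms, and how high is its barrier?

Tutor: Take the left-hand structure atom by atom. C6 bears the methyl group and is double-bonded to C3. C3 is joined to C2, a methylene carbon, and C2 is tied to the oxygen O7. On the other side of O7 stands C1, which carries one hydrogen and is double-bonded to C9, and C9 bears the cyano group. As drawn, the methyl group and C2 stand cis across the C6 double bond, while O7 and the cyano group stand trans across the C9 double bond. The chain C6, C3, C2, O7, C1, C9 thus runs over six atoms with a double bond at each end.

Now read the right-hand structure. C6 keeps its methyl group and is bonded directly to C9. C9 keeps its cyano group and now also carries a formyl group, made of C1 and O7. C3 and C2 form a vinyl group on C6. Both C6 and C9 are drawn as stereocentres. Comparing the two sides, one bond forms, C9-C6, and one breaks, O7-C2, and the other four bonds of the chain change order in the same step. At the saddle point the six reacting atoms form a ring, and its shape is a chair.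

Energies are electronic, at B3LYP-D3(BJ)/def2-SVP; the barrier is counted from the minimum at the reactant end of the path; each number in a solvent rests on single points at the gas-phase geometries and is set against the gas phase; 0.5 kcal/mol or less counts as about the same.

The calculation gives this rearrangement a barrier of 25.5 kcal/mol in the gas phase.

With the conductor-like model, acetonitrile lowers the barrier by 0.6 kcal/mol; toluene lowers it by 0.3 kcal/mol: the second counts as about the same as in the gas phase.

With SMD, acetonitrile leaves the barrier unchanged to the tenth of a kcal/mol; toluene raises it by 0.4 kcal/mol: both count as about the same as in the gas phase.

The two continuum models part most for toluene: SMD gives a barrier 0.7 kcal/mol higher than the conductor-like model.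

The charges are IAO charges.

The labelled atoms are C1, C2, C3, C6, O7 and C9, the six atoms of the chain as drawn, and at them C9-C6 forms, O7-C2 breaks, C1-O7 rises to a double bond, C2-C3 rises to a double bond, C9-C1 drops to a single bond and C3-C6 drops to a single bond.

Signs aside, the labelled atoms bear 0.14 e more charge at the transition state than at the reactant end of the path.

Of every 100 steps computed alike whose labelled atoms bear over 0.10 e more charge, signs aside, at the transition state, acetonitrile in the conductor-like model lowers the barrier in 64, leaves it about the same in 20 and raises it in 16: this step is one of the 64 with the lower barrier; in SMD acetonitrile leaves this step's barrier about the same.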